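`C=[C:6]([NH:7]N)[CH:8](N)[C:5]#N`

Four atoms carry all the change in this step: at the saddle point N7, C6, C8 and C5 close into a ring of four. The starting material is `C=[C:6]([NH:7]N)[CH:8](N)[C:5]#N`. C6 is the inner carbon of a terminal alkene and holds the hydrazine nitrogen N7. Its neighbour C8 holds an amino group and the cyano carbon C5. The products are `C=[C:6]=[CH:8]N` and `N#[C:5][NH:7]N`. Reading one side against the other, the cyano carbon changes partners. C8-C5 breaks. N7-C6 breaks. N7-C5 forms, so the cyano group ends up on the hydrazine nitrogen. C8-C6 rises to a double bond, and C6, which keeps its methylene double bond, becomes the middle carbon of an allene that still bears the amino group on C8. One molecule goes in and two come out.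

That is all the drawings can tell. What a chemist wants next is the price of squeezing this exchange through so small a ring. How high is the barrier? How much energy separates the two ends of the path? And how much does the answer depend on the level that is asked?

One convention comes before any number: unless something else is named, an energy here is an electronic energy at B3LYP-D3(BJ)/def2-SVP in the gas phase, and a barrier is counted from the minimum at the reactant end of the path. The saddle point and the minima on either side of it were optimised at that level, and every other level is a single point on those same structures.

At the geometry's own level the climb is an 84.4 kcal/mol barrier in electronic energy above the minimum at the reactant end of the path at B3LYP-D3(BJ)/def2-SVP in the gas phase. Across the whole step the calculation finds a 29.2 kcal/mol reaction energy in electronic energy between the minima at the two ends of the path at B3LYP-D3(BJ)/def2-SVP in the gas phase.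

Now the other levels, taken by name. With the dispersion term left off, the step has an 83.9 kcal/mol barrier in electronic energy above the minimum at the reactant end of the path at B3LYP/def2-SVP//B3LYP-D3(BJ)/def2-SVP in the gas phase. Set against the starting level, going from B3LYP-D3(BJ)/def2-SVP to B3LYP/def2-SVP//B3LYP-D3(BJ)/def2-SVP, in electronic energy in the gas phase, moves the barrier, counted from the minimum at the reactant end of the path, by 0.5 kcal/mol, which counts as about the same. The two ends of the path are then separated by a 27.2 kcal/mol reaction energy in electronic energy between the minima at the two ends of the path at B3LYP/def2-SVP//B3LYP-D3(BJ)/def2-SVP in the gas phase.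

The next level in line returns a 90.9 kcal/mol barrier in electronic energy above the minimum at the reactant end of the path at M06-2X/def2-TZVP//B3LYP-D3(BJ)/def2-SVP in the gas phase. As for the shift, going from B3LYP-D3(BJ)/def2-SVP to M06-2X/def2-TZVP//B3LYP-D3(BJ)/def2-SVP, in electronic energy in the gas phase, raises the barrier, counted from the minimum at the reactant end of the path, by 6.4 kcal/mol. Its companion number for the whole step is a 30.5 kcal/mol reaction energy in electronic energy between the minima at the two ends of the path at M06-2X/def2-TZVP//B3LYP-D3(BJ)/def2-SVP in the gas phase.

The fourth level yields a 90.1 kcal/mol barrier in electronic energy above the minimum at the reactant end of the path at ωB97M-V/def2-TZVP//B3LYP-D3(BJ)/def2-SVP in the gas phase. For the two ends of the path it comes to a 31.4 kcal/mol reaction energy in electronic energy between the minima at the two ends of the path at ωB97M-V/def2-TZVP//B3LYP-D3(BJ)/def2-SVP in the gas phase. Against the geometry's own level, going from B3LYP-D3(BJ)/def2-SVP to ωB97M-V/def2-TZVP//B3LYP-D3(BJ)/def2-SVP, in electronic energy in the gas phase, raises the barrier, counted from the minimum at the reactant end of the path, by 5.7 kcal/mol.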